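What does it cost a carbon radical with three carbon neighbours to take a fourth? The structures come first: `C12=CC[C:8]3C[C@H](CC[C@@]3([C@H]1CC2)C)O.[CH:7](=[CH2:5])C(OC)=O>>C12=CC[C@@:8]3([CH2:5][CH:7]C(OC)=O)[C@](CC[C@H](O)C3)([C@H]2CC1)C`. As drawn, the step is an addition of a carbon radical to an alkene bearing an acceptor group.

What has to happen at the atoms? One bond forms, C8-C5, and C5-C7 drops to a single bond. Which groups stand at the reacting atoms? C8 lies at a ring fusion, carries no hydrogen and has the carbon bearing the methyl group as a neighbour. C5 is the methylene end of the alkene, and C7 bears one hydrogen and the ester group. In the product C8 has four carbon neighbours and the radical centre is C7, next to that ester group.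

Geometry has to be known before any energy is worth asking for. How close do C8 and C5 come at the transition state, and how long is C5-C7 there? The transition state has C8-C5 measuring 2.28 Å at the saddle, alongside a C5-C7 distance of 1.36 Å in the transition structure. Those figures mean nothing without a scale, so what do the same bonds measure on either side? The reactant has C5-C7 measuring 1.32 Å at the reactant end. The product has C8-C5 measuring 1.56 Å at the end of the path, with a C5-C7 distance of 1.48 Å at the path's product end.

Only now comes the height. The source of the energies and geometries is OrbMol v2, which is a neural network potential. For the energies, the scale is gas-phase free energy (low modes treated after Grimme, at 298 K and 1 atm), from the partners' complex. What is the barrier, then? The addition has a barrier of 10.9 kcal/mol. And what is the balance of the step? The calculation puts it at a -13.0 kcal/mol reaction energy between the path's two minima. One conformer and arrangement of the partners was followed, and a lower one is not ruled out. The potential imitates ωB97M-V with def2-TZVPD.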